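In the reaction `[F:4][C:7][F:8].O=[N+]([O-])c1ccc([C:1]#[C:5]c2ccccc2)cc1>>O=[N+]([O-])c1ccc([C:1]2=[C:5](c3ccccc3)[C@:7]2([F:4])[F:8])cc1`, C7 carries two fluorine atoms, F4 and F8, and no other group, while C1 and C5 each carry a benzene ring. The ring on C1 bears a nitro group at the para position, and the ring on C5 bears no substituent. None of the atoms C1, C5 and C7 carries hydrogen. As drawn, from left to right, this step is an addition of a singlet carbene to an alkyne (a cyclopropene forms).

One reactant is difluorocarbene. Its carbon, C7, is bonded to F4 and F8 and to nothing else, so it holds two bonds and is drawn with no formal charge. The other reactant is an alkyne in which C1 and C5 are joined by a triple bond. Each of these two carbons has one further neighbour, a ring carbon, and the two ends of the alkyne differ in what their rings bear. The nitro group is drawn with a positive nitrogen and a negative oxygen, and it stands in the product as it stands in the alkyne.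

Reading across the arrow, two bonds form, C7-C1 and C7-C5, and both end on C7. C1-C5 drops to a double bond. No bond breaks as drawn, and no atom is lost: the product holds every atom of the two reactants. F4 and F8 remain on C7, and each is drawn singly bonded on both sides of the arrow. C7 now has four neighbours, namely C1, C5, F4 and F8, whereas C1 and C5 have three each. The product contains a three-membered ring. Its ring atoms are C1, C5 and C7, and the nitro-bearing ring and the unsubstituted ring now hang from the two doubly bonded ring carbons.

In the calculation, a path was followed from the saddle point down to both ends. The question for this step is how far the two new bonds, C7-C1 and C7-C5, have come at that saddle point, and where the step stands among others of its class.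

At B3LYP-D3(BJ)/def2-SVP in the gas phase: electronic energies, counted from the complex of the two partners; a bond's progress is the share made of its change in Wiberg bond order between the path's two ends. The barrier comes to 6.2 kcal/mol, the reaction energy to -52.0 kcal/mol. At the saddle point C7-C1 measures 2.53 Å (bond order 0.21) and C7-C5 measures 2.11 Å (bond order 0.31). 25%: so far, on the mean, the two forming bonds have come at the saddle point; over 83 steps of the class, computed alike, the median is 25%, and the middle eight tenths run from 19% to 36%: this step lies inside that span. Of these steps the half with a reaction energy of -66.5 kcal/mol or under has its saddle points at a median of 25%, the other half at 28%: in this class the bonds have come less far at the saddle points of the more downhill steps; this step is of the less downhill half. Three classes computed alike, in the order of their median reaction energies, each with that median and with the median of how far the bonds have come at its saddle points: this step's own class, 83 steps: -66.5 kcal/mol, 25%; 56 steps of the kind a 1,3-shift of a silyl group from carbon to oxygen: -7.7 kcal/mol, 54%; 35 steps of the kind a [2+2] cycloreversion of a beta-lactam to an alkene and an isocyanate: +13.6 kcal/mol, 66%. Eight of ten or more of the steps of this step's class keep within 11 points of its median; allow for as much on a next step of the class; less far the more downhill that next step is.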